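As drawn in `CC/[CH:9]=[CH:4]/[CH:8]=[CH2:1].O=C1NC(=O)[CH:6]=[CH:2]1>>CC[C@@H:9]1[CH:4]=[CH:8][CH2:1][C@@H:2]2C(=O)NC(=O)[C@H:6]12`, C9 bears an ethyl group, C1 is a methylene end, and C2 and C6 each bear a carbonyl group within a five-membered ring that also holds a nitrogen. The step drawn here, read from left to right, is a Diels-Alder reaction. C1-C2 and C9-C6 form, and a six-membered ring closes. C8-C4 rises to a double bond, while C1-C8, C4-C9 and C2-C6 each drop to a single bond. The path runs through an endo transition state.

From these structures the forecaster reasoned that the two carbonyl groups would pull electron density out of C2-C6 and lower the barrier. The forecaster expected the ethyl group to bring C9-C6 in later than C1-C2 and to add to the barrier. The forecaster reasoned that trading two pi bonds for two sigma bonds would make the step strongly downhill in electronic energy. It expected the fused ring system and the ethyl group beside the ring junction to reduce that release slightly.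

The level is ωB97M-V/def2-TZVP//B3LYP-D3(BJ)/def2-SVP in the gas phase, the energies are given in electronic energy and a barrier is counted from the separated molecules, unless something else is named. The calculation gives a barrier that comes to 10.8 kcal/mol in electronic energy above the separated molecules at ωB97M-V/def2-TZVP//B3LYP-D3(BJ)/def2-SVP in the gas phase. The blind forecast of 15.0 kcal/mol for the barrier in electronic energy above the separated molecules at ωB97M-V/def2-TZVP//B3LYP-D3(BJ)/def2-SVP in the gas phase was 4.2 kcal/mol too high.

Zero-point energy is the vibrational energy that a molecule keeps even at absolute zero. With that term the saddle point has a barrier that comes to 12.7 kcal/mol in electronic energy with zero-point energy above the separated molecules at ωB97M-V/def2-TZVP//B3LYP-D3(BJ)/def2-SVP in the gas phase. Enthalpy comes next, with a barrier that comes to 11.8 kcal/mol in enthalpy above the separated molecules at ωB97M-V/def2-TZVP//B3LYP-D3(BJ)/def2-SVP in the gas phase. Free energy brings a barrier that comes to 26.2 kcal/mol in free energy (harmonic, 1 atm) above the separated molecules at ωB97M-V/def2-TZVP//B3LYP-D3(BJ)/def2-SVP in the gas phase. A different treatment of low modes and a change of standard state give a barrier that comes to 24.6 kcal/mol in free energy (low modes after Grimme, 1 M) above the separated molecules at ωB97M-V/def2-TZVP//B3LYP-D3(BJ)/def2-SVP in the gas phase.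

The level of theory is the next thing to vary. On the geometries optimised at B3LYP-D3(BJ)/def2-SVP, the saddle point's and those of the minima on both sides, the barrier in electronic energy above the separated molecules in the gas phase comes to 3.6 kcal/mol at B3LYP-D3(BJ)/def2-SVP, 16.1 kcal/mol at B3LYP/6-31G(d), 7.6 kcal/mol at M06-2X/6-311+G(d,p), 2.0 kcal/mol at PBE0-D3(BJ)/def2-SVP and 10.8 kcal/mol at ωB97M-V/def2-TZVP.

The step leads to `CC[C@@H]1C=CC[C@@H]2C(=O)NC(=O)[C@@H]21`. The calculation yields a reaction energy that comes to -45.0 kcal/mol in electronic energy between the minima at the two ends of the path at ωB97M-V/def2-TZVP//B3LYP-D3(BJ)/def2-SVP in the gas phase. The separated molecules show a reaction energy that comes to -48.3 kcal/mol in electronic energy between the separate, relaxed molecules of the two sides at ωB97M-V/def2-TZVP//B3LYP-D3(BJ)/def2-SVP in the gas phase. For the overall energy change, the blind forecast of -36.0 kcal/mol for the reaction energy in electronic energy between the separate, relaxed molecules of the two sides at ωB97M-V/def2-TZVP//B3LYP-D3(BJ)/def2-SVP in the gas phase was 12.3 kcal/mol too high.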